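What the forecaster had before it was limited: the structures, the bonds that change, the level, the medium and the question asked. It saw no number of the calculation, neither an energy nor a length nor a charge. The step in question is `CC(C)c1cc[n:4]cc1.[CH2:1]1[O:2][O:3]1>>CC(C)c1cc[n+:4]([O-:2])cc1.[CH2:1]=[O:3]`. The step drawn here, read from left to right, is an oxidation of a pyridine at nitrogen to its N-oxide by a dioxirane. Partner A is `CC(C)c1cc[n:4]cc1`, which bears N4, and partner B is `[CH2:1]1[O:2][O:3]1`, which bears C1, O2 and O3. The isopropyl group stands on the ring carbon para to N4, and C1, O2 and O3 make up a three-membered ring. In the drawing N4-O2 forms, O2-O3 breaks and O2-C1 breaks, and O3-C1 rises to a double bond. O2 thus passes from the ring to the nitrogen, and C1 and O3 leave as formaldehyde.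

From these structures the forecaster reasoned that the nitrogen lone pair would attack one oxygen of the ring. The forecaster judged the weak oxygen-oxygen bond to make the ring a very potent electrophile. The forecaster thought the pyridine nitrogen a decent nucleophile and expected the isopropyl group to help only slightly. The forecaster reasoned, mistakenly, that a dioxirane with only hydrogens on its carbon should be the most reactive of its class, when in fact electron-poor ones such as difluorodioxirane are more reactive. It expected a low barrier made up mainly of the cost of partly breaking the oxygen-oxygen bond. The forecaster reasoned that release of a carbonyl and formation of the N-oxide should make the step steeply downhill. The forecaster concluded that a step that steep should have an early transition state. At that point the forming N4-O2 bond would still be long. The forecaster expected O2-C1 to remain essentially intact there. Its cleavage and the formation of the carbonyl were expected to come after the transition state, which should leave it only marginally lengthened from the reactant ring.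

Here the level is ωB97M-V/def2-TZVP//B3LYP-D3(BJ)/def2-SVP in the gas phase, energies are told in electronic energy and a barrier is measured from the separated molecules, save where something else is named. As for the shape of the path, the path has a single stage, and its saddle point carries a single imaginary frequency of 442i cm-1. How high does that saddle point stand above the separated molecules? In the calculation, level after level on the same structures (the saddle point and the minima on both sides, from B3LYP-D3(BJ)/def2-SVP), the barrier in electronic energy above the separated molecules in the gas phase reads 9.1 kcal/mol at B3LYP-D3(BJ)/def2-SVP, 12.3 kcal/mol at B3LYP/6-31G(d), 13.4 kcal/mol at PBE0-D3(BJ)/def2-TZVP, 14.9 kcal/mol at ωB97X-D/6-311+G(d,p) and 19.6 kcal/mol at ωB97M-V/def2-TZVP. The blind forecast of 9.0 kcal/mol for the barrier in electronic energy above the separated molecules at ωB97M-V/def2-TZVP//B3LYP-D3(BJ)/def2-SVP in the gas phase proved 10.6 kcal/mol too low. For the step as a whole, the computed figure is a -27.0 kcal/mol reaction energy between the separate, relaxed molecules of the two sides, in electronic energy at ωB97M-V/def2-TZVP//B3LYP-D3(BJ)/def2-SVP in the gas phase.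

Split between the partners, the 1.6 kcal/mol of electronic energy to distort partner A, the 32.7 kcal/mol of electronic energy to distort partner B and the electronic interaction energy of -25.2 kcal/mol between them add up to the barrier of 9.1 kcal/mol in electronic energy above the separated molecules at B3LYP-D3(BJ)/def2-SVP in the gas phase. Next come the frontier orbitals of the separate partners, with the HOMO of partner A at -6.8 eV at B3LYP-D3(BJ)/def2-SVP and the LUMO of partner B at -0.8 eV at B3LYP-D3(BJ)/def2-SVP. The gap from the HOMO of partner B to the LUMO of partner A at B3LYP-D3(BJ)/def2-SVP, 6.9 eV, is larger than the gap from the HOMO of partner A to the LUMO of partner B at B3LYP-D3(BJ)/def2-SVP, 6.1 eV.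

By bond order is meant the Wiberg bond order in the IAO basis, by charge the IAO charge, at B3LYP-D3(BJ)/def2-SVP. Charge at the saddle point is the next question. On that question, partner A has given up 0.49 e of charge at the transition state, and partner B has taken up 0.49 e of charge at the transition state. Atom by atom, the computed charges pair N4 with a charge of -0.29 e at the reactant end of the path with N4 with a charge of -0.01 e at the transition state. On the other ring oxygen, they pair O3 with a charge of -0.23 e at the reactant end of the path with O3 with a charge of -0.49 e at the transition state.

The geometry of the saddle point comes next, bond by bond. The optimised product has N4-O2 at 1.28 Å at the product end of the path, and the saddle point has N4-O2 at 1.78 Å at the transition state. The forecast of 2.00 Å for N4-O2 proved 0.22 Å too long. Between the ring oxygens, the reactant has O2-O3 at 1.49 Å at the reactant end of the path, and the saddle point has O2-O3 at 1.94 Å at the transition state. On the carbon side of the transferred oxygen, the reactant ring has O2-C1 at 1.38 Å at the reactant end of the path, and the saddle point has O2-C1 at 1.45 Å at the transition state. The forecast of 1.44 Å for O2-C1 proved 0.01 Å too short, which counts as a hit.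

Bond orders at the same point take up the question of how far the step has come. The optimised saddle point has an N4-O2 bond order of 0.51, an O2-O3 bond order of 0.45 and an O2-C1 bond order of 0.84. Within the departing fragment stands an O3-C1 bond order of 1.19. Counted between the two ends of the path, N4-O2 stands at 41% of its change in bond order, and O2-O3 stands at 56% of its change in bond order. O2-C1 stands at 13% of its change in bond order, and the three forming and breaking bonds have made 37% of their change in bond order on average. These figures come with a synchronicity of 0.68 at the transition state. The blind forecast that the transition state would be early holds: the transition state is early.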